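`C=C[C:7]#[N+:8][O-:1].c1coc([C:2]#[N:3])n1>>C=C[c:7]1[n:8][o:1][c:2](-c2ncco2)[n:3]1`

`C[C:7]#[N+:8][O-:1].c1coc([C:2]#[N:3])n1>>C[c:7]1[n:8][o:1][c:2](-c2ncco2)[n:3]1`

One class holds both reactions shown: taken from left to right as drawn, either one is a 1,3-dipolar cycloaddition of a nitrile oxide to a cyano group.

One change separates the two structures: C7 carries a vinyl group in the vinyl member and a methyl group in the methyl member. That group stands on C7 on both sides of the arrow, and C7 is itself an atom whose bonds change. The left-hand side of each member holds two molecules. One is the nitrile oxide, with C7 triple-bonded to N8, N8 bonded to O1, a formal plus charge on N8 and a formal minus charge on O1. The other is the same in both members: a five-membered ring of one oxygen, one nitrogen and three carbons, with the cyano group, C2 triple-bonded to N3, on the ring carbon between that oxygen and that nitrogen. The right-hand side holds one molecule. Its new five-membered ring runs C7, N8, O1, C2, N3, with two nitrogens and one oxygen in it. C7-N3 and O1-C2 are the new bonds, the same two in both members. No pair of labelled atoms comes apart: C7-N8 and N3-C2 are drawn triple on the left-hand side and as ring bonds on the right-hand side, and the formal charges on N8 and O1 are gone.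

What is compared throughout is the reaction energy at B3LYP-D3(BJ)/def2-SVP in the gas phase; a reaction energy is, for both members, the difference between the separate, relaxed molecules of the two sides, left-hand side subtracted from right-hand side; the four numbers rest on the structures optimised at B3LYP-D3(BJ)/def2-SVP, on which the harmonic frequencies are computed at the same level; lower means more negative or less positive, and a lower member is named only where the two differ by more than 1.0 kcal/mol; the conditions behind a free energy are an ideal gas at 1 atm for each molecule, and 298.15 K; where two molecules become one, the free motion of two is traded for vibration in one, and the entropy so lost puts the reaction energy in free energy above the electronic one.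

In electronic energy, -57.2 kcal/mol is computed as the reaction energy of the vinyl member, -57.4 kcal/mol as that of the methyl member; the two differ by 0.2 kcal/mol: too close to call.

In free energy the vinyl member shows a reaction energy of -39.5 kcal/mol, the methyl member one of -40.9 kcal/mol; the difference comes to 1.4 kcal/mol, and the lower value belongs to the methyl member.

The difference, the methyl member's reaction energy less the vinyl member's, is what a formal exchange would cost or give: the methyl member's reaction forwards together with the vinyl member's backwards.

From electronic energy to free energy, +17.7 kcal/mol is the shift of the vinyl member's reaction energy and +16.5 kcal/mol that of the methyl member's; that takes the difference from -0.2 kcal/mol to -1.4 kcal/mol: a change of 1.2 kcal/mol.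

From 45 reactions of this class 60 pairs were formed and counted: the median shift of a reaction energy is 17.7 kcal/mol in size, the median change of a difference 0.5 kcal/mol; eight in ten differences change by 1.3 kcal/mol or less; ranking is possible in electronic energy for 39 pairs: in free energy the ranking comes out the same in 31, opposite in none, too close to call in 8; the pairs counted for the class include this pair.

Looking ahead to the next pair of this class, estimate the difference in free energy by the one in electronic energy; eight times out of ten the two lie within 1.3 kcal/mol; the lower member stays the lower in 31 of 39 pairs that can be ranked; a difference changes by 0.5 kcal/mol in the median, a reaction energy on its own shifts by 17.7 kcal/mol: at least twice as much; the 1.3 kcal/mol reflects how the differences scatter, not how accurate the harmonic treatment is.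

Carried over unchanged, this pair's difference would be off by 1.2 kcal/mol, within the 1.3 kcal/mol allowed; in electronic energy no lower member can be named, while in free energy the methyl member lies lower.

How often such an estimate holds was counted on some computed cases of the class; for further cases it may hold less often.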